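The forecaster could see the drawn structures, the list of bonds that change, the method and the medium. It could see no energy, no length and no bond order from the calculation. The step itself is `[H]/N=[C:5](/C)[NH:1][CH2:4][OH:9]>>[NH:1]=[CH2:4].[H]/N=[C:5](\C)[OH:9]`.

Read off the drawing, the reactant `[H]/N=[C:5](/C)[NH:1][CH2:4][OH:9]` carries a hydroxymethyl group on N1, and N1 is also bonded to C5, the carbon that bears the methyl group and the imino nitrogen. On the product side stand two molecules, `[CH2:4]=[NH:1]` and `[H]/N=[C:5](\C)[OH:9]`. Between the two drawings C5-O9 forms. N1-C5 breaks, and C4-O9 breaks as well. C4-N1 rises to a double bond. The reacting atoms O9, C4, N1 and C5 make up a ring of four atoms at the saddle point.

The forecaster reasoned that moving an oxygen from one carbon to another within so tight a ring would be costly, since it thought that the orbitals could not line up well. It expected some help from the lone pair on N1, which should feed the growing C4-N1 double bond while O9 leaves C4. The forecaster judged C5 to be ready to accept the incoming oxygen while its bond to N1 loosens. The forecaster held that the gas phase would offer no relief for any separation of charge, and on that reasoning it guessed its barrier. The forecaster argued that bond making and bond breaking would have to go hand in hand, so it expected a central transition state. It pictured the new C5-O9 bond as long but engaged, and it expected N1-C5 to be stretched beyond a single bond yet still holding.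

Now the geometry. The saddle point shows lengths of 1.84 Å for C5-O9 and 1.92 Å for N1-C5 and 1.93 Å for C4-O9 at the transition state. A word on the electronic measures used next: the bond orders are of Wiberg's kind, in the IAO basis and the charges are IAO charges, at B3LYP-D3(BJ)/def2-SVP on the data set's geometries. Around the ring the calculation gives a C5-O9 bond order of 0.47 at the transition state, an N1-C5 bond order of 0.44 and a C4-O9 bond order of 0.39. The fourth edge of the ring shows a C4-N1 bond order of 1.53. On the two breaking bonds: N1-C5 and C4-O9 are about equally far along at the transition state. On how far things have come overall: on average the three forming and breaking bonds stand at 55% of their change in bond order at the transition state. The calculation puts a charge of -0.62 e on O9 and a charge of 0.36 e on C5.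

Next the question of height. A word on conventions: what follows is electronic energy at B3LYP-D3/TZVP in the gas phase wherever nothing else is named, with each barrier counted from the reactant as the data set optimised it on its own. The energies are the RGD1 data set's own, at B3LYP-D3/TZVP; the set assigned the saddle point to this reaction with a trained classifier and reports no path followed from it at a DFT level; bond orders and charges are ours, at B3LYP-D3(BJ)/def2-SVP on the data set's geometries. For the forward step the calculation gives a barrier of 78.4 kcal/mol in electronic energy at B3LYP-D3/TZVP in the gas phase (above the reactant as the data set optimised it on its own). For the balance of the two sides it gives a reaction energy of 20.3 kcal/mol in electronic energy at B3LYP-D3/TZVP in the gas phase (between the molecules of the two sides, each as the data set optimised it on its own). For the way back it gives a 58.1 kcal/mol reverse barrier in electronic energy at B3LYP-D3/TZVP in the gas phase (above the separate products, each as the data set optimised it on its own).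

That leaves the guesses, one at a time. On the height: the blind forecast of 42.0 kcal/mol for the barrier in electronic energy at B3LYP-D3/TZVP in the gas phase (above the reactant as the data set optimised it on its own) came out 36.4 kcal/mol too low. On the forming bond: the blind forecast of 1.95 Å for C5-O9 at the transition state came out 0.11 Å too long, which counts as a hit. On the bond between the nitrogen and the amidine carbon: the forecast of 1.85 Å for N1-C5 came out 0.07 Å too short, which counts as a hit. On the look of the saddle point: the blind forecast that the transition state would be central holds: the transition state is central.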